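A: Look at `Brc1ccc([C:3]2=[CH:7][CH2:2][S:6][CH:8]=[CH:1]2)cc1`: a six-membered ring holding sulfur S6 between C2 and C8, with a 4-bromophenyl group on C3.

B: Which atoms react?

A: The step as drawn is `Brc1ccc([C:3]2=[CH:7][CH2:2][S:6][CH:8]=[CH:1]2)cc1>>Brc1ccc(/[C:3]([CH:7]=[CH2:2])=[CH:1]/[CH:8]=[S:6])cc1`. S6-C2 breaks. C2-C7, C3-C1 and S6-C8 each rise to a double bond, while C7-C3 and C1-C8 each drop to a single bond.

B: Where does the group stand relative to the breaking bond?

A: On C3, which is joined to C7, and C7 is joined to C2. One atom stands between C3 and C2. The other member, `[CH:3]1=[CH:7][CH2:2][S:6][CH:8]=[CH:1]1`, carries hydrogen on C3 and differs in nothing else.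

B: What would one expect from the structures alone?

A: The forecaster pictured a delocalized array of electrons around the ring at the transition state. It reasoned that the aryl ring could take up developing density there, and it thought the reactant offered that ring conjugation with one alkene alone. It expected the 4-bromophenyl member to have the lower barrier. It thought the aryl group would extend a conjugation already present, and it guessed a figure for the gap from that. Barriers are counted from the reactant at its lowest located minimum; unless something else is named they are given in electronic energy, in the gas phase, at ωB97M-V/def2-TZVP//B3LYP-D3(BJ)/def2-SVP. For the two barriers, the blind forecast that the 4-bromophenyl member would have the lower barrier holds: the barrier in electronic energy above the reactant at its lowest located minimum at ωB97M-V/def2-TZVP//B3LYP-D3(BJ)/def2-SVP in the gas phase for the 4-bromophenyl member, 30.8 kcal/mol, is lower than that for the hydrogen member, 31.9 kcal/mol.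

B: And the gap?

A: The blind forecast of 1.5 kcal/mol for the gap by which the 4-bromophenyl member would lie below the other, both barriers taken in electronic energy above the reactant at its lowest located minimum at ωB97M-V/def2-TZVP//B3LYP-D3(BJ)/def2-SVP in the gas phase, came out 0.4 kcal/mol too large, which counts as a hit.

B: Put as one difference between the members?

A: In the calculation, the barrier in electronic energy above the reactant at its lowest located minimum at ωB97M-V/def2-TZVP//B3LYP-D3(BJ)/def2-SVP in the gas phase of the 4-bromophenyl member lies 1.1 kcal/mol below that of the hydrogen member.

B: Now each transition state. The bond to ask about is S6-C2: how long is it, and what charge sits on its two atoms?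

A: Bond orders are Wiberg bond orders in the IAO basis and charges are IAO charges, at B3LYP-D3(BJ)/def2-SVP. The two members are about the same in the S6-C2 distance, the charge on S6 and the charge on C2, all at the transition state.

B: Where does each saddle point stand along its path?

A: The transition state is late in both members.

B: And the ends of the two paths?

A: The open chains `C=C/C(=C\C=S)c1ccc(Br)cc1` and `C=C/C=C\C=S` close the two steps. The reaction energy in electronic energy between the reactant and the product, each at its lowest located minimum at ωB97M-V/def2-TZVP//B3LYP-D3(BJ)/def2-SVP in the gas phase for the 4-bromophenyl member, 19.8 kcal/mol, is higher than that for the hydrogen member, 18.2 kcal/mol.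

B: And the barriers at the geometry's own level?

A: The barrier in electronic energy above the reactant at its lowest located minimum at B3LYP-D3(BJ)/def2-SVP in the gas phase for the hydrogen member, 24.1 kcal/mol, is higher than that for the 4-bromophenyl member, 22.7 kcal/mol.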